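The problem as it is set: take the step `O=[C:5]=[C:1]1N[CH:3]=[N:2][CH2:4]1>>O=[CH:5][c:1]1[nH][cH:3][n:2][cH:4]1`, in which one hydrogen changes its carbon inside a single molecule. How high is the barrier, and how long are the breaking C4-H4 bond and the forming C5-H4 bond at the transition state? The convention for the answer is this: unless something else is named, an energy here is an electronic energy at ωB97X-D3/def2-TZVP in the gas phase, and a barrier is counted from the reactant as the data set optimised it. The saddle point and the energies at ωB97X-D3/def2-TZVP come from the data set of Grambow, Pattanaik and Green, which checked that the motion of the imaginary mode fits the bonds that change and reports no path followed down from the saddle point; ours, on the data set's geometries, are the bond orders, the charges and any energy named at B3LYP-D3(BJ)/def2-SVP. The data set lists this step in the opposite direction: the side told here as the reactant is the one that it lists as the product, and the barrier told here is counted from the data set's own energies of the saddle point and of that side.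

What has to be known at the beginning is what the drawn structures say. The reactant `O=[C:5]=[C:1]1[CH2:4][N:2]=[CH:3]N1` is a five-membered ring with two nitrogen atoms. Ring carbon C1 carries an exocyclic double bond to C5, and C5 is doubly bonded to oxygen. Next to C1 in the ring stands C4, a saturated carbon that holds H4. In the product `O=[CH:5][c:1]1[cH:4][n:2][cH:3][nH]1` the former H4 sits on C5, which has become the carbon of a formyl group. So C4-H4 breaks and C5-H4 forms. C5-C1 drops to a single bond as drawn.

What kind of transition state does that demand? C4 and C5 are both bonded to C1, so the reacting atoms C4, C1, C5 and H4 form a ring of four atoms.

How high should such a barrier be? The forecaster reasoned that a hydrogen bridging two carbons over a four-membered ring would be geometrically costly. It thought that the central carbon of the cumulated unit should take up the hydrogen readily, in a hydride-like manner. The forecaster argued that the neighbouring nitrogen and the oxygen would absorb the shift of electron density, and that this polar character should bring the barrier down. It also expected the ring of the product to be especially stable, so that the step would release much energy. The forecaster concluded that the transition state should therefore look like the reactant.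

What does the calculation give for the climb? It gives a barrier in electronic energy at ωB97X-D3/def2-TZVP in the gas phase (above the reactant as the data set optimised it) that comes to 65.8 kcal/mol. On the barrier: the blind forecast of 38.0 kcal/mol for the barrier in electronic energy at ωB97X-D3/def2-TZVP in the gas phase (above the reactant as the data set optimised it) lies 27.8 kcal/mol under the calculated value.

How do the two sides stand in energy? The calculation gives a reaction energy in electronic energy at ωB97X-D3/def2-TZVP in the gas phase (between the two sides as the data set optimised them) that comes to -37.1 kcal/mol. For the way back it gives a 102.9 kcal/mol reverse barrier in electronic energy at ωB97X-D3/def2-TZVP in the gas phase (above the product as the data set optimised it).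

Is there any sign of the polar picture at the saddle point? Before a charge can be read, its meaning has to be fixed: by bond order is meant the Wiberg bond order in the IAO basis, by charge the IAO charge, at B3LYP-D3(BJ)/def2-SVP on the data set's geometries. For the migrating hydrogen the calculation gives 0.15 e on H4 in the reactant as the data set optimised it and 0.02 e on H4 at the transition state. For the receiving carbon it gives 0.37 e on C5 in the reactant as the data set optimised it and 0.35 e on C5 at the transition state.

Where does the saddle point stand between the two sides? On that question, the transition state is central. As to the two bonds to hydrogen, on average the two forming and breaking bonds stand at 47% of their change in bond order at the transition state.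

Now the lengths. The forecaster expected the breaking bond to be stretched only moderately. It expected the forming bond to be long still, with the hydrogen somewhat closer to its origin than to its destination. What are the reference values? The calculation gives C4-H4 at 1.09 Å in the reactant as the data set optimised it, and it gives C5-H4 at 1.11 Å in the product as the data set optimised it. At the saddle point it finds that C4-H4 at the transition state, 1.45 Å, is shorter than C5-H4, 1.49 Å. On the breaking bond: the blind forecast of 1.38 Å for C4-H4 at the transition state is 0.07 Å shorter than the calculated value and counts as a hit. On the forming bond: the forecast of 1.45 Å for C5-H4 is 0.04 Å shorter than the calculated value and counts as a hit.

In short: a barrier of 65.8 kcal/mol in electronic energy at ωB97X-D3/def2-TZVP in the gas phase (above the reactant as the data set optimised it); C4-H4 at 1.45 Å and C5-H4 at 1.49 Å at the transition state.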